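`CC(=O)[C:7]1=[C:10](C)[N:2](C)[C:3](=[O:1])[C:9]1=[O:6]>>CC(=O)[C:7](/[C:10](C)=[N:2]/C)=[C:9]=[O:6].[C-:3]#[O+:1]`

`CCOC(=O)[C:7]1=[C:10](C)[N:2](C)[C:3](=[O:1])[C:9]1=[O:6]>>CCOC(=O)[C:7](/[C:10](C)=[N:2]/C)=[C:9]=[O:6].[C-:3]#[O+:1]`

Read from left to right, both reactions drawn here are of one class: each is a loss of carbon monoxide from a pyrrole-2,3-dione to an imidoylketene.

The single change between the two structures is the group on C7: an acetyl group in the acetyl member, an ethoxycarbonyl group in the ethoxycarbonyl member. Each reactant is built on a five-membered ring of four carbon atoms and one nitrogen atom. The ring runs through C7, C10, N2, C3 and C9, with a double bond between C7 and C10. One methyl group stands on C10 and another on N2; C3 is an amide carbonyl carbon bonded to O1, and C9 a ketone carbon bonded to O6. In both members the bonds N2-C3 and C3-C9 break, and no new bond forms between atoms that were unconnected. C3 departs with O1 as carbon monoxide, one of the two products. In the carbon monoxide, C3-O1 rises to a triple bond; in the open chain, N2-C10 rises to a double bond, C7-C10 drops to a single bond and C9-C7 rises to a double bond. That chain is the second product, with its ketene unit running through C7, C9 and O6 and its imine unit through C10 and N2. The varied group sits on C7, directly bonded to C9, an end of the breaking C3-C9 bond; neither of the two breaking bonds involves C7 itself.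

One set of geometries, from B3LYP-D3(BJ)/def2-SVP, serves both levels; the zero of both barriers is the reactant at its lowest located minimum; every barrier below is an electronic energy in the gas phase; two barriers that lie 1.0 kcal/mol or less apart count as too close to call. For the acetyl member the barrier at B3LYP/def2-SVP is 50.7 kcal/mol, for the ethoxycarbonyl member it is 48.5 kcal/mol: the ethoxycarbonyl member has the lower barrier, by 2.2 kcal/mol. At B3LYP-D3(BJ)/def2-SVP the calculation gives 50.4 kcal/mol for the acetyl member and 48.1 kcal/mol for the ethoxycarbonyl member; the ethoxycarbonyl member's is the lower by 2.3 kcal/mol. Set against B3LYP/def2-SVP, B3LYP-D3(BJ)/def2-SVP moves the acetyl member's barrier by -0.3 kcal/mol and the ethoxycarbonyl member's by -0.4 kcal/mol; with its sign, as the ethoxycarbonyl member's barrier less the acetyl member's, the gap reads -2.2 kcal/mol and then -2.3 kcal/mol: a move of 0.1 kcal/mol. For the 202 pairs counted in this class, which 139 reactions make up, a single barrier moves by a median of 0.6 kcal/mol, the gap of a pair by a median of 0.2 kcal/mol, signs left aside; eight of ten gaps stay within 0.3 kcal/mol; among the 143 pairs with a called gap at B3LYP/def2-SVP the order is the same at B3LYP-D3(BJ)/def2-SVP for 136, the other way round for none and too close to call for 7; the count takes in this pair too. Should a further pair of this class come up, what the gap is at B3LYP/def2-SVP serves as the estimate at B3LYP-D3(BJ)/def2-SVP, and eight of ten stay within 0.3 kcal/mol of that; a barrier by itself moves by 0.6 kcal/mol in the median, at least twice as far as a gap (0.2 kcal/mol); the 0.3 kcal/mol comes from the spread of the gaps' moves and says nothing of the error of either level. This pair's gap moves by 0.1 kcal/mol, within the allowance of 0.3 kcal/mol; the pair's order holds: the ethoxycarbonyl member has the lower barrier at B3LYP/def2-SVP and at B3LYP-D3(BJ)/def2-SVP.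

How often such an estimate holds was counted on some computed cases of the class; for further cases it may hold less often.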